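What can be read off the page before any energy is trusted? The acetoxy member starts from `CC(=O)O[C:3]([C:7](C)=[O:1])=[C:2](C)[CH3:5]` and the methyl member from `C[C:7](=[O:1])[C:3](C)=[C:2](C)[CH3:5]`. In each, the carbonyl carbon C7 bears O1 and is joined to C3. C3 is double-bonded to C2, and C2 carries the methyl carbon C5 with the hydrogen H5. The one change sits on C3, which holds an acetoxy group in one member and a methyl group in the other. Does that group touch the moving hydrogen? C3 is bonded to C2 and C7, and to neither C5 nor O1.

The step as drawn for the acetoxy member is `CC(=O)O/[C:3]([C:7](C)=[O:1])=[C:2](\C)[CH3:5]>>CC(=O)O/[C:3](=[C:7](\C)[OH:1])[C:2](C)=[CH2:5]`. H5-O1 forms and H5-C5 breaks. C5-C2 rises to a double bond and C3-C7 rises to a double bond, while C2-C3 drops to a single bond and C7-O1 drops to a single bond.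

What might a group on C3 do from that distance? The forecaster reasoned that the oxygen on C3 would donate its lone pair into the enone and stabilize the acetoxy reactant. The forecaster argued that the acetoxy group would also pull on O1 and make that oxygen less basic. It expected a methyl on C3 to do neither. The forecaster concluded that the methyl member would have the lower barrier, and it guessed a size for the gap.

Energies are given in electronic energy at ωB97M-V/def2-TZVP//B3LYP-D3(BJ)/def2-SVP in the gas phase, unless something else is named, and a barrier is counted from the minimum at the reactant end of the path. The blind forecast that the methyl member would have the lower barrier holds: the barrier in electronic energy above the minimum at the reactant end of the path at ωB97M-V/def2-TZVP//B3LYP-D3(BJ)/def2-SVP in the gas phase for the acetoxy member, 31.8 kcal/mol, is higher than that for the methyl member, 28.9 kcal/mol. As to the size of the gap, the blind forecast of 2.0 kcal/mol for the gap by which the methyl member would lie below the other, both barriers taken in electronic energy above the minimum at the reactant end of the path at ωB97M-V/def2-TZVP//B3LYP-D3(BJ)/def2-SVP in the gas phase, came out 0.9 kcal/mol too small, which counts as a hit. Read from one member to the other in the calculation, the barrier in electronic energy above the minimum at the reactant end of the path at ωB97M-V/def2-TZVP//B3LYP-D3(BJ)/def2-SVP in the gas phase of the acetoxy member lies 2.9 kcal/mol above that of the methyl member.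

A barrier alone says nothing about the saddle point, so what has to be known next is how H5-O1 and H5-C5 stand there. Bond orders are Wiberg bond orders in the IAO basis, at B3LYP-D3(BJ)/def2-SVP. H5-C5 and H5-O1 are about equally far along at the transition state of the acetoxy member, and at the transition state of the methyl member, H5-C5 and H5-O1 are about equally far along. Do the broader measures of progress separate the pair? The two members are about the same in the mean share of their change in bond order that the two forming and breaking bonds have made, the share of its change in bond order that H5-O1 has made, the share of its change in bond order that H5-C5 has made and the synchronicity, all at the transition state. Where on the path does each saddle point lie? The transition state is central in both members.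

And where does each path end? The reaction energy in electronic energy between the minima at the two ends of the path at ωB97M-V/def2-TZVP//B3LYP-D3(BJ)/def2-SVP in the gas phase for the methyl member, 9.1 kcal/mol, is lower than that for the acetoxy member, 12.6 kcal/mol.

One doubt remains: how much of this hangs on the level? The geometry's own level gives a barrier for the methyl member of 26.2 kcal/mol in electronic energy above the minimum at the reactant end of the path at B3LYP-D3(BJ)/def2-SVP in the gas phase. Beside it stands a barrier for the acetoxy member of 28.9 kcal/mol in electronic energy above the minimum at the reactant end of the path at B3LYP-D3(BJ)/def2-SVP in the gas phase.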